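`CC(=O)[CH:7]=[N+:4]=[N-:8].C[C:9](C)=[CH2:5]`

Both diazo compounds carry one hydrogen and one further group on C7, the carbon that gains a bond to C5. In the acetyl member that group is an acetyl, `CC(=O)[CH:7]=[N+:4]=[N-:8]`; in the methyl member it is a methyl, `C[CH:7]=[N+:4]=[N-:8]`. The partner is the same in both: the alkene `[CH2:5]=[C:9](C)C`, with a methylene end C5 and a dimethyl-substituted end C9. The varied group stands directly on an atom that gains a bond. Two new bonds form, C7-C5 and N8-C9, and a ring of five atoms closes.

What should this change do to the barrier? The forecaster reasoned that a methyl group on C7 would push electron density into the diazo unit and raise its donor ability. The forecaster argued that an acetyl group would draw the charge of C7 into the carbonyl. The forecaster assumed that this delocalization would have to be partly undone at the transition state. It reasoned that a weaker donor would bond less well to an alkene carrying only alkyl groups. The forecaster concluded that the methyl member should have the lower barrier, and it guessed a size for the gap.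

Unless something else is named, an energy here is an electronic energy at ωB97M-V/def2-TZVP on geometries from B3LYP-D3(BJ)/def2-SVP in the gas phase, and a barrier is counted from the separated molecules. The blind forecast that the methyl member would have the lower barrier holds: the barrier in electronic energy above the separated molecules at ωB97M-V/def2-TZVP//B3LYP-D3(BJ)/def2-SVP in the gas phase for the methyl member, 15.8 kcal/mol, is lower than that for the acetyl member, 20.2 kcal/mol. On the size of the gap, the blind forecast of 3.0 kcal/mol for the gap by which the methyl member would lie below the other, both barriers taken in electronic energy above the separated molecules at ωB97M-V/def2-TZVP//B3LYP-D3(BJ)/def2-SVP in the gas phase, came out 1.4 kcal/mol too small, which counts as a hit.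

The barrier in electronic energy above the separated molecules at ωB97M-V/def2-TZVP//B3LYP-D3(BJ)/def2-SVP in the gas phase of the acetyl member lies 4.4 kcal/mol above that of the methyl member.

How do the two transition states compare? Bond orders are Wiberg bond orders in the IAO basis and charges are IAO charges, at B3LYP-D3(BJ)/def2-SVP. The transition state is early in both members.

The group sits on C7. The next question is the new bond at that atom, C7-C5, along with the two carbons of the alkene. The two members are about the same in the C7-C5 distance, the charge on C5 and the charge on C9, all at the transition state.

N8 stands at the other end of the dipole, two bonds from C7. C7-C5 and N8-C9 are about equally far along at the transition state of the acetyl member.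

Both ends of the dipole carry charge at this point of the path. At C7, the charge on C7 at the transition state of the methyl member, -0.12 e, is more positive than that at the transition state of the acetyl member, -0.16 e. At N8, the charge on N8 at the transition state of the acetyl member, -0.09 e, is more positive than that at the transition state of the methyl member, -0.13 e.

The step ends in the rings `CC(=O)[C@H]1CC(C)(C)N=N1` and `C[C@@H]1CC(C)(C)N=N1`. For the whole step, the reaction energy in electronic energy between the separate, relaxed molecules of the two sides at ωB97M-V/def2-TZVP//B3LYP-D3(BJ)/def2-SVP in the gas phase for the methyl member, -42.5 kcal/mol, is lower than that for the acetyl member, -34.2 kcal/mol.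

Now the length of the second new bond: N8-C9 at the transition state of the methyl member, 2.32 Å, is longer than that bond at the transition state of the acetyl member, 2.21 Å.

Does the N8-C9 distance at the transition state go along with the barrier here?

In this pair the lower barrier in electronic energy above the separated molecules at ωB97M-V/def2-TZVP//B3LYP-D3(BJ)/def2-SVP in the gas phase goes with the longer N8-C9 distance at the transition state.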